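`CC(C)(C)[C@H]1[C@H]([N+](=O)[O-])[C@@H:5]2[CH:2]=[N:3][C@H:8]1[N:7]=[N:6]2>>CC(C)(C)[C@H]1[C@H]([N+](=O)[O-])[CH:5]=[CH:2][N:3]=[CH:8]1.[N:6]#[N:7]`

`O=[N+]([O-])[C@@H]1[C@@H](C2CC2)[C@H:8]2[N:7]=[N:6][C@@H:5]1[CH:2]=[N:3]2>>O=[N+]([O-])[C@@H]1[C@@H](C2CC2)[CH:8]=[N:3][CH:2]=[CH:5]1.[N:6]#[N:7]`

Read from left to right, both reactions drawn here are of one class: each is a retro-Diels-Alder loss of dinitrogen from the bridged adduct of an azine and an alkene or allene.

What stays the same in the tert-butyl member and the cyclopropyl member is the bicyclic core and the way it comes apart. In each reactant the bridgehead carbons C5 and C8 are joined by three bridges of two atoms each: an imine bridge of C2 and N3, an azo bridge of N6 and N7, and a bridge of two saturated carbons. Any two of these bridges make up a ring of six atoms. The saturated carbon bonded to C5 carries a nitro group in both members.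

The reacting bonds are also common to both: C5-N6 and N7-C8 break in the same step, and no new bond forms between atoms that were unbonded. C5-C2 rises to a double bond, C8-N3 rises to a double bond, N3-C2 drops to a single bond, and N6-N7 rises to a triple bond.

The one group that is changed stands on the other saturated carbon, the one bonded to C8: a tert-butyl group in the tert-butyl member, a cyclopropyl group in the cyclopropyl member. It therefore sits next to C8, an atom that loses a bond, and the ring carbon bearing it keeps all of its bonds as drawn.

Each reaction gives dinitrogen from N6 and N7, and a six-membered ring made of C5, C2, N3, C8 and the two saturated carbons, which keep their substituents.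

The level B3LYP-D3(BJ)/def2-SVP and the gas phase apply to every barrier here; the zero of both barriers is the reactant at its lowest located minimum; the geometries come from B3LYP-D3(BJ)/def2-SVP for both kinds of energy, the harmonic frequencies from the same level; gaps of 1.0 kcal/mol or less are left uncalled; 298.15 K and 1 atm, ideal gas, are the conditions of the free energies.

For the tert-butyl member the barrier in electronic energy is 7.4 kcal/mol, for the cyclopropyl member it is 6.8 kcal/mol: 0.6 kcal/mol apart, and so too close to call.

In free energy one finds a barrier of 5.9 kcal/mol for the tert-butyl member and of 4.5 kcal/mol for the cyclopropyl member; between the two lies a gap of 1.4 kcal/mol, the cyclopropyl member being the lower.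

Between electronic energy and free energy the two barriers move by -1.5 kcal/mol (the tert-butyl member) and -2.3 kcal/mol (the cyclopropyl member); the gap, the cyclopropyl member's barrier less the tert-butyl member's, goes from -0.6 kcal/mol to -1.4 kcal/mol: a move of 0.8 kcal/mol.

For the 416 pairs counted in this class, which 385 reactions make up, a gap moves by 0.1 kcal/mol in the median where a barrier moves by 2.2 kcal/mol (sizes alone), and by 0.3 kcal/mol or less in eight pairs of ten; of the 71 pairs whose gap is called in electronic energy, the order in free energy is the same in 44, the reverse in none and too close to call in 27; this pair is among those counted.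

Turning to a further pair of the class, what the gap is in electronic energy serves as the estimate in free energy, and eight of ten stay within 0.3 kcal/mol of that; against a gap's 0.1 kcal/mol, a barrier's own median move is 2.2 kcal/mol: twice as much or more; none of these numbers says how accurate the harmonic treatment is.

Worked on this pair: a move of 0.8 kcal/mol, beyond the allowance of 0.3 kcal/mol; too close to call in electronic energy, the pair's order is called in free energy: the cyclopropyl member has the lower barrier.

How often such an estimate holds was counted on some computed cases of the class; for further cases it may hold less often.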